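Which groups sit on or next to the reacting atoms of `CC(=O)O[C:4]([CH:8]=[CH2:6])=[CH2:7].N#C[C:9]#[C:1]C#N>>CC(=O)O[C:4]1=[CH:8][CH2:6][C:9](C#N)=[C:1](C#N)[CH2:7]1`?

As drawn, from left to right, this step is a Diels-Alder reaction with an alkyne as the dienophile.

The molecule `[CH2:6]=[CH:8][C:4](=[CH2:7])OC(C)=O` is a diene whose four chain carbons run C6, C8, C4, C7, with double bonds at C6-C8 and C4-C7. The oxygen of an acetate ester sits on C4, one hydrogen sits on C8, and the methylene ends C6 and C7 carry two hydrogens each.

What does the alkyne bring? The molecule `N#C[C:9]#[C:1]C#N` is dicyanoacetylene, with a triple bond at C9-C1. A cyano group sits on each of these two carbons, and neither carries a hydrogen.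

What stands on the product side? The single product `CC(=O)O[C:4]1=[CH:8][CH2:6][C:9](C#N)=[C:1](C#N)[CH2:7]1` holds a six-membered carbon ring, in the order C4, C8, C6, C9, C1, C7. The acetate ester stays on C4, the cyano groups stay on C9 and C1, and C6 and C7 are now ring methylene groups.

Which bonds are new, and which are gone? C6-C9 forms, C7-C1 forms, and no bond breaks.

What becomes of the drawn multiple bonds? C8-C4 rises to a double bond. C6-C8 drops to a single bond, and C4-C7 drops to a single bond. C9-C1, triple in the alkyne, is double in the ring.

The geometries come from B3LYP-D3(BJ)/def2-SVP and stay the same at both levels; each reaction energy is taken between the separate, relaxed molecules of the two sides; all energies are electronic energies in the gas phase. From B3LYP-D3(BJ)/def2-SVP to B3LYP-D3(BJ)/def2-TZVP this step's reaction energy goes from -67.7 kcal/mol to -63.1 kcal/mol; the shift is +4.6 kcal/mol. Over 121 counted steps of this class, the same change of level shifts the reaction energy by +5.7 kcal/mol in the median, by +4.9 kcal/mol to +8.3 kcal/mol in eight of ten; this step, one of those counted, lies under that span. On a further step of the class, add 5.7 kcal/mol to the value at B3LYP-D3(BJ)/def2-SVP, and the result estimates that step's reaction energy at B3LYP-D3(BJ)/def2-TZVP, allowing 2.6 kcal/mol, as far as that span reaches from the median; such a margin covers the move from one level to the other and says nothing of the error left at the second. This step by the rule: -67.7 kcal/mol plus 5.7 kcal/mol comes to -62.0 kcal/mol, where B3LYP-D3(BJ)/def2-TZVP gives -63.1 kcal/mol, a gap of 1.1 kcal/mol, inside the margin; a step beyond the span's end nearer the median can still lie inside the margin, which is the span's longer side.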